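I start with what is drawn. The azide `COC[N:1]=[N+:5]=[N-:6]` has a methoxymethyl group on N1. N5 sits in the middle of the chain of three nitrogens, and N6 at its end bears no group at all. The alkene `COC[CH:8]=[C:9](C)C` has its double bond between C8 and C9. C8 holds one hydrogen and a methoxymethyl group. C9 holds two methyl groups and no hydrogen. The two alkene carbons differ, and the two ends of the azide differ. That gives two ways to join them, and I write both down before I go on.

One way is the methyl-bearing carbon at terminal nitrogen path: `COC[N:1]=[N+:5]=[N-:6].COC[CH:8]=[C:9](C)C>>COC[N:1]1[N:5]=[N:6][C:9](C)(C)[C@H:8]1COC`. Here N1-C8 forms and N6-C9 forms. The product is `COC[C@H:8]1[N:1](COC)[N:5]=[N:6][C:9]1(C)C`. Its two methoxymethyl groups stand on neighbouring ring atoms, N1 and C8.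

The other way is the methyl-bearing carbon at substituted nitrogen path: `COC[N:1]=[N+:5]=[N-:6].COC[CH:8]=[C:9](C)C>>COC[N:1]1[N:5]=[N:6][C@H:8](COC)[C:9]1(C)C`. Here N1-C9 forms and N6-C8 forms. The product is `COC[C@H:8]1[N:6]=[N:5][N:1](COC)[C:9]1(C)C`. Its two methoxymethyl groups again stand on N1 and C8, now with C9 between them. Either way a five-membered ring closes, with three nitrogens and two carbons in it.

What would one expect from these structures? The forecaster reasoned that the main orbital interaction would run from the donor orbital of the alkene to the acceptor orbital of the azide. It reasoned, mistakenly, that this acceptor orbital would be concentrated on N1, whereas in an azide that orbital is larger on the terminal nitrogen, here N6. It thought that the donor orbital would have its larger lobe on C8. The forecaster inferred that C8 should pair with N1 and C9 with N6. The forecaster argued that the two methyl groups on C9 would sit badly close to the methoxymethyl group on N1. It thought that C9 should stand better beside the bare N6. Both arguments were expected to point the same way. The forecaster expected that the methyl-bearing carbon at terminal nitrogen path would have the lower barrier, and it guessed a size for the gap.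

The setting, unless another is named: electronic energy, ωB97M-V/def2-TZVP//B3LYP-D3(BJ)/def2-SVP, the gas phase, with a barrier measured from the separated molecules. The blind forecast that the methyl-bearing carbon at terminal nitrogen path would have the lower barrier does not hold: the barrier in electronic energy above the separated molecules at ωB97M-V/def2-TZVP//B3LYP-D3(BJ)/def2-SVP in the gas phase on the methyl-bearing carbon at terminal nitrogen path, 21.1 kcal/mol, is higher than that on the methyl-bearing carbon at substituted nitrogen path, 19.9 kcal/mol. On the size of the gap, the blind forecast of 3.0 kcal/mol for the gap by which the methyl-bearing carbon at terminal nitrogen path would lie below the other, both barriers taken in electronic energy above the separated molecules at ωB97M-V/def2-TZVP//B3LYP-D3(BJ)/def2-SVP in the gas phase, came out 4.2 kcal/mol too large.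

Now the saddle points. On each path the reacting atoms form a ring of five atoms. The bond orders are of Wiberg's kind, in the IAO basis, at B3LYP-D3(BJ)/def2-SVP.

I take the methyl-bearing carbon at terminal nitrogen path. There, N1-C8 stands at 32% of its change in bond order at the transition state of the methyl-bearing carbon at terminal nitrogen path, and N6-C9 stands at 37% of its change in bond order. For the pair of bonds the calculation has a synchronicity of 0.93 at the transition state of the methyl-bearing carbon at terminal nitrogen path.

I turn to the methyl-bearing carbon at substituted nitrogen path. Here, N1-C9 stands at 30% of its change in bond order at the transition state of the methyl-bearing carbon at substituted nitrogen path, and N6-C8 stands at 38% of its change in bond order. The optimised structure has a synchronicity of 0.88 at the transition state of the methyl-bearing carbon at substituted nitrogen path.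

Now I set the two barriers side by side. The barrier in electronic energy above the separated molecules at ωB97M-V/def2-TZVP//B3LYP-D3(BJ)/def2-SVP in the gas phase of the methyl-bearing carbon at terminal nitrogen path lies 1.2 kcal/mol above that of the methyl-bearing carbon at substituted nitrogen path. The methyl-bearing carbon at substituted nitrogen path is favoured over the methyl-bearing carbon at terminal nitrogen path, of the paths computed.

What separates the two saddle points? I ask first how far the forming bonds have come overall. The mean share of their change in bond order that the two forming bonds have made at the transition state of the methyl-bearing carbon at substituted nitrogen path, 34%, and that at the transition state of the methyl-bearing carbon at terminal nitrogen path, 34%, are about the same. The transition state is early in both paths.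

Next I look at the products. The reaction energy in electronic energy between the separate, relaxed molecules of the two sides at ωB97M-V/def2-TZVP//B3LYP-D3(BJ)/def2-SVP in the gas phase on the methyl-bearing carbon at substituted nitrogen path, -35.2 kcal/mol, and that on the methyl-bearing carbon at terminal nitrogen path, -34.8 kcal/mol, are about the same.

One more pair of barriers remains. The barrier in electronic energy above the separated molecules at B3LYP-D3(BJ)/def2-SVP in the gas phase on the methyl-bearing carbon at substituted nitrogen path, 13.0 kcal/mol, and that on the methyl-bearing carbon at terminal nitrogen path, 13.2 kcal/mol, are about the same.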